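Take only what is drawn. Two reactions are to be compared, `[CH2:5]=[NH+:3][CH2-:7].C/[CH:4]=[CH:1]\C1OCCO1>>C[C@H:4]1[CH2:5][NH:3][CH2:7][C@H:1]1C1OCCO1` and `[CH2:5]=[NH+:3][CH2-:7].C/[CH:4]=[CH:1]\CC#N>>C[C@@H:4]1[CH2:5][NH:3][CH2:7][C@@H:1]1CC#N`. Both use one dipole, `[CH2:5]=[NH+:3][CH2-:7]`, with N3 between its two carbon ends, C5 and C7. Each alkene has a methyl group on C4, and the group on C1 is what differs. In `C/[CH:4]=[CH:1]\C1OCCO1`, C1 carries the 1,3-dioxolan-2-yl group, whose first carbon has two ring oxygens on it. In `C/[CH:4]=[CH:1]\CC#N`, C1 carries the cyanomethyl group, a methylene with the cyano group beyond it. Two bonds form, C5-C4 and C7-C1, and the product has a five-membered ring. The group that varies sits directly on an atom that takes on a new bond.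

What should such a change do? The forecaster reasoned that two oxygens on the carbon next to C1 should pull electron density from the double bond harder than a cyano group one carbon further out. It pictured a ring oxygen close to the hydrogen on N3 of the charged dipole, and it judged that contact worth real energy. The forecaster expected the larger ring to offset part of these gains. The forecaster concluded that the 1,3-dioxolan-2-yl member would have the lower barrier, and it guessed a size for the gap.

The level is ωB97M-V/def2-TZVP//B3LYP-D3(BJ)/def2-SVP in the gas phase, the energies are given in electronic energy and a barrier is counted from the separated molecules, unless something else is named. The blind forecast that the 1,3-dioxolan-2-yl member would have the lower barrier does not hold: the barrier in electronic energy above the separated molecules at ωB97M-V/def2-TZVP//B3LYP-D3(BJ)/def2-SVP in the gas phase for the 1,3-dioxolan-2-yl member, -1.3 kcal/mol, is higher than that for the cyanomethyl member, -3.5 kcal/mol. As for the size of the gap, the blind forecast of 1.5 kcal/mol for the gap by which the 1,3-dioxolan-2-yl member would lie below the other, both barriers taken in electronic energy above the separated molecules at ωB97M-V/def2-TZVP//B3LYP-D3(BJ)/def2-SVP in the gas phase, came out 3.7 kcal/mol too large.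

What does the change do to the barrier itself? In the calculation, the barrier in electronic energy above the separated molecules at ωB97M-V/def2-TZVP//B3LYP-D3(BJ)/def2-SVP in the gas phase of the 1,3-dioxolan-2-yl member lies 2.2 kcal/mol above that of the cyanomethyl member.

What has to be known about each transition state? The bond orders are of Wiberg's kind, in the IAO basis, at B3LYP-D3(BJ)/def2-SVP. The group stands on C1. The bond to ask about is C7-C1: does it differ between the members? Across the pair, the two members are about the same in the C7-C1 distance, the mean share of their change in bond order that the two forming bonds have made and the synchronicity, all at the transition state.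

That leaves C5-C4, the new bond at C4, the atom with the methyl group next to C1. C5-C4 at the transition state of the cyanomethyl member, 2.43 Å, is shorter than that bond at the transition state of the 1,3-dioxolan-2-yl member, 2.53 Å. How far has each bond come within its own member? At the transition state of the cyanomethyl member, C5-C4 and C7-C1 are about equally far along, and at the transition state of the 1,3-dioxolan-2-yl member, C5-C4 and C7-C1 are about equally far along. And where on the path do these structures stand? The transition state is early in both members.

Where does the step end? The reaction energy in electronic energy between the separate, relaxed molecules of the two sides at ωB97M-V/def2-TZVP//B3LYP-D3(BJ)/def2-SVP in the gas phase for the cyanomethyl member, -73.9 kcal/mol, is higher than that for the 1,3-dioxolan-2-yl member, -75.0 kcal/mol.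

What do the two barriers come to at the level that gave the geometries? The barrier in electronic energy above the separated molecules at B3LYP-D3(BJ)/def2-SVP in the gas phase for the 1,3-dioxolan-2-yl member, -5.4 kcal/mol, is higher than that for the cyanomethyl member, -6.6 kcal/mol.

Does the barrier go along with the C5-C4 distance at the transition state?

In this pair the lower barrier in electronic energy above the separated molecules at ωB97M-V/def2-TZVP//B3LYP-D3(BJ)/def2-SVP in the gas phase goes with the shorter C5-C4 distance at the transition state.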